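How high is the barrier of this step, when one saddle point can be quoted as several different numbers?

That is a fair question, and the answer begins with the molecule. Take the structures as drawn: `CC/[N:1]=[C:4](\C)[O:9][C:3](=O)COC(C)=O>>CC[N:1]([C:4](C)=[O:9])[C:3](=O)COC(C)=O`. On the left, N1 carries an ethyl group and is double-bonded to C4. C4 also carries a methyl group and O9. O9 links C4 to C3, a carbonyl carbon that also carries a methylene bearing an acetate ester group. As drawn, from left to right, this step is a Mumm rearrangement. Compare the two sides: N1-C3 forms and O9-C3 breaks, so the acyl group on C3 moves from oxygen to nitrogen. In the same step, C4-O9 rises to a double bond and C4-N1 drops to a single bond. On the right, N1 holds the ethyl group and two carbonyl carbons, C3 and C4.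

Three questions are now open. How high is the saddle point between these two ends? From which starting point is that height counted? And what do other levels of theory make of the same structures?

Any energy needs a convention, so let us fix one: unless the sentence names something else, read every energy as electronic energy at ωB97M-V/def2-TZVP on geometries from B3LYP-D3(BJ)/def2-SVP in the gas phase and every barrier as measured from the reactant at its lowest located minimum. The climb from the reactant to the saddle point comes out as a barrier of 18.3 kcal/mol at ωB97M-V/def2-TZVP//B3LYP-D3(BJ)/def2-SVP in the gas phase, in electronic energy, above the reactant at its lowest located minimum.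

Now take the starting point. The path has a minimum of its own at its reactant end, and that gives us a second place to count from. Counted from there, the calculation has a barrier of 16.0 kcal/mol at ωB97M-V/def2-TZVP//B3LYP-D3(BJ)/def2-SVP in the gas phase, in electronic energy, above the minimum at the reactant end of the path.

Next comes the level of theory, with the geometries left as they are. One set of structures, the saddle point and the minima on both sides as optimised at B3LYP-D3(BJ)/def2-SVP, gives a barrier in electronic energy above the reactant at its lowest located minimum in the gas phase of 15.9 kcal/mol at B3LYP-D3(BJ)/def2-SVP, 16.5 kcal/mol at B3LYP-D3(BJ)/6-31G(d), 15.8 kcal/mol at PBE0-D3(BJ)/def2-TZVP, 16.6 kcal/mol at ωB97X-D/def2-SVP and 18.3 kcal/mol at ωB97M-V/def2-TZVP. Now set three of these values, one at a time, against the level that produced the geometries. From B3LYP-D3(BJ)/def2-SVP to B3LYP-D3(BJ)/6-31G(d)//B3LYP-D3(BJ)/def2-SVP the barrier, counted from the reactant at its lowest located minimum, moves by 0.6 kcal/mol: the two values count as about the same; both barriers are in electronic energy in the gas phase. The second comparison runs the same way: from B3LYP-D3(BJ)/def2-SVP to PBE0-D3(BJ)/def2-TZVP//B3LYP-D3(BJ)/def2-SVP the barrier, counted from the reactant at its lowest located minimum, moves by 0.1 kcal/mol: the two values count as about the same; both barriers are in electronic energy in the gas phase. The third is this one: from B3LYP-D3(BJ)/def2-SVP to ωB97X-D/def2-SVP//B3LYP-D3(BJ)/def2-SVP the barrier, counted from the reactant at its lowest located minimum, moves by 0.7 kcal/mol: the two values count as about the same; both barriers are in electronic energy in the gas phase.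

Finally, where does the step lead? The step shows a reaction energy of -18.4 kcal/mol at B3LYP-D3(BJ)/def2-SVP in the gas phase, in electronic energy, between the minima at the two ends of the path. The step has a reaction energy of -17.1 kcal/mol at ωB97M-V/def2-TZVP//B3LYP-D3(BJ)/def2-SVP in the gas phase, in electronic energy, between the minima at the two ends of the path.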